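Start with the groups at the reacting atoms, read straight off the drawing: `N#C[c:5]1[cH:1][cH:9]o[cH:4]1.CC1(C)CC(C)(C)[C:6]1=[S:7]>>CC1(C)CC(C)(C)[C:6]12[C@H:4]1O[C@H:9]([CH:1]=[C:5]1C#N)[S:7]2`. As drawn, from left to right, this step is a hetero-Diels-Alder reaction of a diene with a thiocarbonyl compound. The diene is `N#C[c:5]1[cH:1][cH:9]o[cH:4]1`, a furan ring with a cyano group on C5. Its two ends, C4 and C9, each carry one hydrogen and each are bonded to the ring oxygen. C5 stands right next to C4, which puts the cyano group one atom away from the C4 end. C1, between C5 and C9, carries a hydrogen. The thiocarbonyl compound is `CC1(C)CC(C)(C)[C:6]1=[S:7]`, a four-membered carbon ring with C6 double-bonded to S7. Both ring neighbours of C6 are quaternary carbons with two methyl groups each, and a methylene group at the opposite corner closes the ring. C6 has no hydrogen, and S7 is bonded to C6 alone. Two bonds form: C4-C6 joins the furan end beside the cyano-bearing carbon to the thiocarbonyl carbon, and C9-S7 joins the other furan end to sulfur. C6-S7 drops to a single bond, C4-C5 and C1-C9 each drop to a single bond, and C5-C1 rises to a double bond. New in `CC1(C)CC(C)(C)[C:6]12[C@H:4]1O[C@H:9]([CH:1]=[C:5]1C#N)[S:7]2` is a six-membered ring of C4, C5, C1, C9, S7 and C6, with the oxygen bridging C4 and C9. C4 and C9 are now saturated stereocentres, and C6 is a spiro carbon shared with the four-membered ring. On geometries from B3LYP-D3(BJ)/def2-SVP throughout: electronic energies in the gas phase, with barriers from the separated molecules. -0.5 kcal/mol: by so much this step's barrier moves from M06-2X/def2-TZVP, 19.7 kcal/mol, to ωB97M-V/def2-TZVP, 19.2 kcal/mol. The class's own record, 148 steps computed alike: a median move of +0.6 kcal/mol, eight of ten from -0.5 kcal/mol to +1.2 kcal/mol: this step lies at the lower edge of that span. In size the class's median move, +0.6 kcal/mol, stays under the allowance, so the allowance matters more; take the barrier at M06-2X/def2-TZVP of a next step computed alike and add the median of its class; the barrier at ωB97M-V/def2-TZVP should lie within 1.1 kcal/mol of that: in the class itself that held for eight of ten or more of the steps. Left as it stands, this step's 19.7 kcal/mol at M06-2X/def2-TZVP lies 0.5 kcal/mol from its barrier at ωB97M-V/def2-TZVP; after the median is added the sum, 20.3 kcal/mol, stands 1.1 kcal/mol away, within the allowance; here the barrier at M06-2X/def2-TZVP taken as it is lies nearer than the sum. The 148 steps counted include this step.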